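`C/[CH:6]=[CH:4]\CO.Fc1cc(F)cc([C:9](=[O:8])[O:2][OH:3])c1>>C[C@H:6]1[C@@H:4](CO)[O:3]1.Fc1cc(F)cc([C:9]([OH:8])=[O:2])c1`

`C/[CH:6]=[CH:4]\CO.Clc1ccc([C:9](=[O:8])[O:2][OH:3])cc1>>C[C@H:6]1[C@@H:4](CO)[O:3]1.Clc1ccc([C:9]([OH:8])=[O:2])cc1`

The two reactions drawn here belong to one class: read from left to right, each is an epoxidation of an alkene by a peracid (the Prilezhaev reaction).

The 3,5-difluorophenyl member and the 4-chlorophenyl member start from the same alkene, a four-carbon allylic alcohol in which C6 carries a methyl group, C4 carries a hydroxymethyl group, and C6 and C4 are joined by a double bond. The second reactant in each member is a peroxybenzoic acid: C9 has a double bond to O8 and a single bond to O2, O2 is bonded to O3, and O3 carries H3.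

The bond changes are the same in both members. The C6-O3 bond forms, the C4-O3 bond forms and the H3-O8 bond forms; the O3-H3 bond breaks and the O3-O2 bond breaks. C6-C4 drops to a single bond, C9-O8 drops to a single bond, and O2-C9 rises to a double bond.

The one group that differs is the aryl ring on C9. The 3,5-difluorophenyl member has a fluorine at each of the two positions meta to C9, and the 4-chlorophenyl member has one chlorine para to C9. The ring is attached directly to C9, an atom next to O2 and O8, and it stays attached throughout. The halogens stand further off, on ring carbons away from C9.

One product is an epoxide, a three-membered ring of two carbons and one oxygen, with a methyl group on one carbon and a hydroxymethyl group on the other. The second product is the benzoic acid that carries the aryl ring of its peracid.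

The two barriers have the same kind of zero: the separated molecules; electronic energy and the gas phase apply to every barrier here; which barrier is the lower is said only for gaps over 1.0 kcal/mol; the energies at both levels rest on the geometries optimised at B3LYP-D3(BJ)/def2-SVP.

At M06-2X/def2-TZVP, the 3,5-difluorophenyl member has a barrier of 19.3 kcal/mol and the 4-chlorophenyl member one of 21.4 kcal/mol, a gap of 2.1 kcal/mol with the 3,5-difluorophenyl member as the lower.

The 3,5-difluorophenyl member comes to a barrier of 15.4 kcal/mol at ωB97M-V/def2-TZVP, the 4-chlorophenyl member to one of 17.2 kcal/mol; the 3,5-difluorophenyl member's is the lower by 1.8 kcal/mol.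

From M06-2X/def2-TZVP to ωB97M-V/def2-TZVP the 3,5-difluorophenyl member's barrier moves by -3.9 kcal/mol and the 4-chlorophenyl member's by -4.2 kcal/mol; the 4-chlorophenyl member's barrier less the 3,5-difluorophenyl member's makes a gap of +2.1 kcal/mol before the change and of +1.8 kcal/mol after, a move of 0.3 kcal/mol.

For the 570 pairs counted in this class, which 412 reactions make up, the sizes of the moves have these medians: 4.1 kcal/mol for a barrier, 0.2 kcal/mol for a gap; for eight of ten gaps the move is 0.5 kcal/mol or less; counted over the 443 pairs whose gap is called at M06-2X/def2-TZVP: the same order at ωB97M-V/def2-TZVP in 422, the other order in none, too close to call in 21; this pair is among those counted.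

Where a further pair of the class comes in, the gap at ωB97M-V/def2-TZVP is usually found within 0.5 kcal/mol of the gap at M06-2X/def2-TZVP; a barrier by itself moves by 4.1 kcal/mol in the median, at least twice as far as a gap (0.2 kcal/mol); these numbers are on the change of level alone, not on how true either level is.

For this pair the gap's move is 0.3 kcal/mol: within the 0.5 kcal/mol that covers eight cases of ten; the pair's order holds: the 3,5-difluorophenyl member has the lower barrier at M06-2X/def2-TZVP and at ωB97M-V/def2-TZVP.

How often such an estimate holds was counted on some computed cases of the class; for further cases it may hold less often.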